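`[n:10]1c(sc2[c:9]1[c:5](-[c:2]1[cH:7]ccc[c:3]1[Cl:4])[cH:1]cc2)[C@@H]1CCCN1C(=O)[C@@H](NC(=O)[C@@H](NC)C)C1CCCCC1`

A: Start with the groups that flank the bond C5-C2 in this molecule: `[n:10]1c(sc2[c:9]1[c:5](-[c:2]1[cH:7]ccc[c:3]1[Cl:4])[cH:1]cc2)[C@@H]1CCCN1C(=O)[C@@H](NC(=O)[C@@H](NC)C)C1CCCCC1`. Both geometries and energies stem from OrbMol v2 (a neural network potential).

B: C5 sits on the benzene half of a benzothiazole, and N10 of the five-membered thiazole ring is bonded to C9. C2 belongs to a separate benzene ring. Of the four atoms beside the axis, C1 bears a hydrogen, C9 belongs to a fused ring, C7 bears a hydrogen and C3 bears a chlorine.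

A: And the rest of the molecule?

B: A pyrrolidine ring hangs from the thiazole carbon between sulfur and N10, and its nitrogen carries an amide chain with a cyclohexyl group. All of that lies away from the bond C5-C2.

A: What kind of motion are we following here?

B: No bond forms or breaks: this is the passage of two linked aromatic rings through a common plane.

A: Which atoms have to meet on the way through?

B: Going through the plane brings C9 past C7 and C1 past C3.

A: How far does the bond turn across the three points?

B: The twist about C5-C2 reads 0° in the transition structure, against about 60° in the form it leaves and about 60° in the form it reaches. The dihedral angle C9-C5-C2-C3 measures 180° at the transition state.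

A: How near do those neighbours come to each other?

B: Where C9 passes C7, the nearest approach is N10···H7 at 1.98 Å. Where C1 passes C3, H1···Cl4 closes to 2.22 Å at the saddle point.

A: Does the bond C5-C2 stretch, or does the angle at C2 open to make room?

B: In the form it leaves C5-C2 is 1.48 Å, at the saddle point 1.51 Å, in the form it reaches 1.48 Å. The angle C5-C2-C7 stays at 119° throughout.

A: What does the passage cost?

B: The scale is gas-phase electronic energy, from the starting minimum. The passage carries an 11.2 kcal/mol barrier. The barrier belongs to one starting conformer.

A: How do the two ends compare?

B: The end minus the start comes to 0.5 kcal/mol, and the two count as level.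

A: What reference stands behind these energies?

B: The potential stands in for ωB97M-V with def2-TZVPD.

A: And the other way through the plane?

B: The passage with C9 facing C3 was not computed.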